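A student asks: when this amine oxide rearranges, how do the path to the Z-alkene and the path to the E-alkene compare?

Let us begin with the drawing, before any energy enters. The starting molecule is `CCC[C@H:7]([CH:9]=[CH2:3])[N+:2](C)(C)[O-:1]`. Look at N2: it carries two methyl groups, the oxygen O1 and the carbon C7, and it has a formal plus charge, while O1 has a formal minus charge. Now look next door. C7 bears a hydrogen, a propyl chain and the alkene carbon C9, and C9 is doubly bonded to the terminal methylene carbon C3. So the atoms O1, N2, C7, C9 and C3 form a short chain, with O1 at one end and C3 at the other.

Now the fork. The Z-alkene path is drawn `CCC[C@H:7]([CH:9]=[CH2:3])[N+:2](C)(C)[O-:1]>>CCC/[CH:7]=[CH:9]\[CH2:3][O:1][N:2](C)C`, and the E-alkene path is drawn `CCC[C@@H:7]([CH:9]=[CH2:3])[N+:2](C)(C)[O-:1]>>CCC/[CH:7]=[CH:9]/[CH2:3][O:1][N:2](C)C`. The two starting structures are drawn as mirror images, but either enantiomer can take either path. The bonds are the same on both: C3-O1 forms and C7-N2 breaks. C7-C9 rises to a double bond, and C3-C9 drops to a single bond. What differs is the name each path goes by, and you read that off the product: in `CCC/[CH:7]=[CH:9]\[CH2:3][O:1][N:2](C)C` the propyl chain and C3 stand on the same side of the new double bond, and in `CCC/C=C/CON(C)C` they stand on opposite sides.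

What would one expect from these structures alone? The forecaster pictured both paths passing through one kind of cyclic transition structure built from those five atoms. The one difference was thought to be where the propyl group on C7 would sit. On the E-alkene path it should point outward, away from the two methyl groups on N2. On the Z-alkene path it would have to tuck inward over the ring, close to the dimethylamino portion and, the forecaster mistakenly thought, to the hydrogen on C9; on this path the propyl group in fact lies on the same side as C3, away from that hydrogen. The forecaster reasoned that part of the cis destabilization of the product would already appear in the barrier. The forecaster expected that the E-alkene path would have the lower barrier and that the unbranched propyl chain would still leave a clear gap.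

The setting, unless another is named: electronic energy, ωB97M-V/def2-TZVP//B3LYP-D3(BJ)/def2-SVP, the gas phase, with a barrier measured from the reactant at its lowest located minimum. On the ordering of the two barriers, the blind forecast that the E-alkene path would have the lower barrier holds: the barrier in electronic energy above the reactant at its lowest located minimum at ωB97M-V/def2-TZVP//B3LYP-D3(BJ)/def2-SVP in the gas phase on the E-alkene path, 21.1 kcal/mol, is lower than that on the Z-alkene path, 24.8 kcal/mol. The blind forecast of 2.0 kcal/mol for the gap by which the E-alkene path would lie below the other, both barriers taken in electronic energy above the reactant at its lowest located minimum at ωB97M-V/def2-TZVP//B3LYP-D3(BJ)/def2-SVP in the gas phase, came out 1.7 kcal/mol too small, which counts as a hit.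

That brings us back to the fork. The E-alkene path is favoured over the Z-alkene path, of the paths computed, and the barrier in electronic energy above the reactant at its lowest located minimum at ωB97M-V/def2-TZVP//B3LYP-D3(BJ)/def2-SVP in the gas phase of the E-alkene path lies 3.7 kcal/mol below that of the Z-alkene path.

Next we go to each transition state and ask what the changing bonds are doing there. Keep two labels in mind: the forming C3-O1 and the breaking C7-N2. One convention comes in here: bond orders are Wiberg bond orders in the IAO basis, at B3LYP-D3(BJ)/def2-SVP. For the place of the saddle point on the path, the transition state is central in both paths. Now read the two bonds at each saddle point, one path at a time. At the Z-alkene transition state, C7-N2 is further along than C3-O1. Turning to the other drawing, C7-N2 is further along than C3-O1 at the E-alkene transition state. Setting the two saddle points side by side, the two paths are about the same in the mean share of their change in bond order that the two forming and breaking bonds have made, the share of its change in bond order that C3-O1 has made, the share of its change in bond order that C7-N2 has made and the synchronicity, all at the transition state.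

Now we leave the saddle points and go on to the products, where O1 sits on C3 and N2 keeps its two methyl groups. For these two products, the reaction energy in electronic energy between the reactant and the product, each at its lowest located minimum at ωB97M-V/def2-TZVP//B3LYP-D3(BJ)/def2-SVP in the gas phase on the Z-alkene path, -11.9 kcal/mol, and that on the E-alkene path, -12.9 kcal/mol, are about the same.

Finally, here is a second view of the two barriers: the barrier in electronic energy above the reactant at its lowest located minimum at B3LYP-D3(BJ)/def2-SVP in the gas phase on the Z-alkene path, 13.6 kcal/mol, is higher than that on the E-alkene path, 10.5 kcal/mol.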